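The forecaster thought at once of a cyano group walking along a short chain. The reactant `C/[N:7]=[C:5](\O)[NH:8][CH2:3][C:9]#N` carries the cyano carbon C9 on the methylene carbon C3. C3 is bonded to N8, N8 to C5, and C5 to the imine nitrogen N7, which also bears a methyl group. In the product `[CH2-:3]/[NH+:8]=[C:5](/O)[N:7](C)[C:9]#N` the cyano group sits on N7. So C3-C9 breaks and N7-C9 forms, and the reacting atoms C3, N8, C5, N7 and C9 make up a ring of five atoms at the transition state. As drawn, the product has a formal negative charge on C3 and a formal positive charge on N8.

From these structures the forecaster reasoned that the separated charges of the product would be very costly with nothing around the molecule to soften them. It reasoned that the carbanion on C3 would get no help from the cyano group, since that group has left. The forecaster judged the cyano group a poor migrating group, and it thought that the bond from the saturated carbon would be strong. A very high barrier was therefore expected. The forecaster argued that the transition state should look like the costly product. The old bond was expected to be largely broken and strongly stretched, while the new bond should already be fairly short though still above its final length.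

Now to the geometry of the saddle point. The calculation gives N7-C9 at 1.39 Å and C3-C9 at 2.52 Å at the transition state. For reference, the starting material has C3-C9 at 1.48 Å at the reactant end of the path, and the migrated cyano group ends with N7-C9 at 1.34 Å at the product end of the path.

The lengths can be set beside the bonding itself; here charges are IAO charges and bond orders are Wiberg bond orders in the IAO basis, at B3LYP-D3(BJ)/def2-SVP. The calculation gives a bond order of 1.07 for N7-C9 at the transition state and a bond order of 0.17 for C3-C9. On the overall advance, the two forming and breaking bonds have made 87% of their change in bond order on average. As for the course of the migration, along the path the bonds change in one stage. The methylene carbon is the place to look for charge: the calculation gives a charge of -0.16 e on C3 at the reactant end of the path and then a charge of -0.47 e on C3 at the transition state.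

What remains is the cost of getting there. For the energies, barriers are counted from the minimum at the reactant end of the path; unless something else is named they are given in electronic energy, in the gas phase, at ωB97M-V/def2-TZVP//B3LYP-D3(BJ)/def2-SVP. The calculation gives a 75.5 kcal/mol barrier in electronic energy above the minimum at the reactant end of the path at ωB97M-V/def2-TZVP//B3LYP-D3(BJ)/def2-SVP in the gas phase. The product end comes with a reaction energy of 61.3 kcal/mol in electronic energy between the minima at the two ends of the path at ωB97M-V/def2-TZVP//B3LYP-D3(BJ)/def2-SVP in the gas phase.

Item by item, then. On the height of the climb: the blind forecast of 62.0 kcal/mol for the barrier in electronic energy above the minimum at the reactant end of the path at ωB97M-V/def2-TZVP//B3LYP-D3(BJ)/def2-SVP in the gas phase came out 13.5 kcal/mol too low. On the new bond to nitrogen: the blind forecast of 1.85 Å for N7-C9 at the transition state came out 0.46 Å too long. On the old bond to the methylene carbon: the forecast of 2.25 Å for C3-C9 came out 0.27 Å too short. On the place of the saddle point along the path: the blind forecast that the transition state would be late holds: the saddle point is late.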